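How high is the barrier of this step, and what margin do I keep on a further step of the same class?

Let us start from the drawing and from what sits at the reacting atoms: `Br[C:9]([CH:8]=[CH2:5])=[CH2:4].O=C1C[C:7](=[CH2:6])C(=O)O1>>O=C1C[C@@:7]2(C(=O)O1)[CH2:5][CH:8]=[C:9](Br)[CH2:4][CH2:6]2`. In `[CH2:5]=[CH:8][C:9](=[CH2:4])Br`, the atoms C4, C9, C8 and C5 form a chain of four carbons, with C9-C4 and C5-C8 drawn as double bonds. Bromine sits on C9, C8 bears one hydrogen, and C4 and C5 are methylene ends. In `[CH2:6]=[C:7]1CC(=O)OC1=O`, C7 belongs to a five-membered cyclic anhydride and has a double bond to C6, a methylene carbon outside that ring. Within the ring, C7 has a carbonyl carbon on one side and a ring methylene on the other.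

As drawn, from left to right, this step is a Diels-Alder reaction.

Two bonds form: C5-C7 joins one end of the chain to the ring carbon, and C4-C6 joins the other end to the outer methylene carbon. C5-C8 drops to a single bond, and so do C9-C4 and C7-C6. C8-C9 rises to a double bond. New in `O=C1C[C@:7]2([CH2:5][CH:8]=[C:9](Br)[CH2:4][CH2:6]2)C(=O)O1` is a six-membered ring of carbon atoms that shares C7 with the anhydride ring. C7 now bears C5 and C6 beside its two neighbours in the anhydride ring, and C9 carries bromine on the new double bond.

In this class two molecules meet at the saddle point; its barriers here are measured from the separated molecules, at B3LYP-D3(BJ)/def2-SVP, on that level's own geometries and harmonic frequencies, each gas ideal at 1 atm, 298.15 K. The Gibbs free energy of activation is the electronic barrier plus the changes in zero-point energy and thermal enthalpy, plus the entropy term, which is minus the temperature times the change in entropy. +15.0 kcal/mol: that is the correction of this step, whose barrier is 9.1 kcal/mol in electronic energy and 24.1 kcal/mol in free energy. The entropy term alone comes to +13.9 kcal/mol: at the saddle point two molecules move as one unit, and free motion has turned into vibration. The class is counted over 3,917 steps: their median correction is +15.0 kcal/mol, and four in five of them fall between +14.2 kcal/mol and +15.8 kcal/mol; the step told here lies inside that range. With 15.0 kcal/mol added, the electronic barrier met the barrier in free energy within 0.8 kcal/mol in at least four of five counted steps; the same serves for a further step of the class. On this step the rule predicts 24.1 kcal/mol, the calculation finds 24.1 kcal/mol, 0.0 kcal/mol away, inside the margin.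

How often such an estimate holds was counted on some computed cases of the class; for further cases it may hold less often.

This step's electronic barrier is better taken from ωB97M-V/def2-TZVP, which on the same geometries gives 16.5 kcal/mol.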